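`c12c(OC[C@@](O)(C)C=C1)c([c:6]c1c2oc(c1)-c1cc(cc(O)c1)O)OC[CH:7]=[CH2:5]`

How high is the barrier when the aryl radical at C6 bonds to the terminal carbon of its own allyl group? The step is drawn as `c12c(OC[C@@](O)(C)C=C1)c([c:6]c1c2oc(c1)-c1cc(cc(O)c1)O)OC[CH:7]=[CH2:5]>>O1c2[c:6]([CH2:5][CH:7]C1)c1cc(-c3cc(cc(O)c3)O)oc1c1C=C[C@](O)(C)COc21`. What happens here is an attack of an aryl radical on an allyl group that makes a six-membered ring.

Read the drawing atom by atom. C6 is the carbon with the open valence. It sits on the benzene ring, right next to the carbon that carries the allyl oxygen, and on its other side it has a carbon of the fused furan ring. The allyl oxygen holds a methylene group, which is bonded to C7, and C7 is double-bonded to the terminal C5. One bond has to form, and that is C5-C6, which closes the ring. No bond breaks as drawn. C5-C7 turns into a single bond, and in the product C7 carries the open valence.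

How far apart are C5 and C6 at the transition state, and how stretched is C5-C7 there? The calculation returns C5-C6 at 2.31 Å at the saddle point, with C5-C7 at 1.35 Å at the transition state. The double bond of the allyl group, for comparison, shows a C5-C7 separation of 1.32 Å at the path's start. The closed ring has C5-C6 at 1.51 Å at the end of the path, and a C5-C7 distance of 1.48 Å at the end of the path beside it.

What does it cost to reach that saddle point? For the energies, gas-phase electronic energy is meant, counted from the path's first minimum. Energies and structures are those of a neural network potential named OrbMol v2. The ring closure faces a barrier that comes to 6.8 kcal/mol. And where does the step finish? The computation finds a -39.4 kcal/mol reaction energy between the path's two minima. A single initial conformer stands behind the barrier. The potential imitates ωB97M-V/def2-TZVPD.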